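Let us put the two structures on the board, `CC(C)(C)[C:3]([S:1][CH2:8][CH:9]=[CH2:7])=[CH2:6]` on the left and `CC(C)(C)[C:3](=[S:1])[CH2:6][CH2:7][CH:9]=[CH2:8]` on the right, and begin where the forecaster began. The forecaster thought at once of an allyl group that migrates from sulfur to the terminal carbon of the vinyl unit, with six electrons moving round a six-membered array. It reasoned that everything should happen in a single pericyclic event, and that the ring would here take the boat arrangement.

We can read the bookkeeping off the drawings ourselves. S1 carries the allyl chain through C8, and C3 carries both the tert-butyl group and the methylene C6. On the right-hand side C6 is joined to C7, the former end of the allyl chain. The bond C6-C7 forms, and S1-C8 breaks. C3-S1 rises to a double bond, as does C8-C9. C6-C3 drops to a single bond, and C9-C7 does likewise. The reacting atoms S1, C3, C6, C7, C9 and C8 make up a ring of six at the saddle point, and the shape we are dealing with is the boat.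

Now the forecaster's numbers, or rather the thinking that led to them. The forecaster reasoned that sulfur is large and polarizable, so that its bond to C8 could stretch a good way at little cost. It expected that bond to be stretched well past its normal length at the transition state, and it expected the new carbon-carbon contact to be still long there. For the height of the climb, the forecaster assumed that a chair would be the cheaper route, and that the boat should pay an extra price for eclipsing and for a flagpole-type contact across the ring. On the position of the saddle point, the forecaster judged that breaking and making would be roughly balanced in progress.

So much for the view from the structures alone; we turn to the geometry. We start with the sulfur end, where the optimised path has an S1-C8 distance of 1.84 Å at the reactant end of the path. At the top of the path we find an S1-C8 distance of 2.45 Å at the transition state. The forecast of 2.45 Å for S1-C8 came out exactly right, which counts as a hit. For the carbon-carbon contact the saddle point shows a C6-C7 distance of 2.19 Å, on its way to a C6-C7 distance of 1.54 Å at the product end of the path. On this second distance, the blind forecast of 2.35 Å for C6-C7 at the transition state came out 0.16 Å too long.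

How far have the bonds come by then? A word on terms before we answer: by bond order is meant the Wiberg bond order in the IAO basis, by charge the IAO charge, at B3LYP-D3(BJ)/def2-SVP. For the two contacks we have just looked at, the calculation has a bond order of 0.40 for C6-C7 at the transition state and a bond order of 0.39 for S1-C8. Around the rest of the ring we read a bond order of 1.40 for C3-S1, a bond order of 1.50 for C8-C9 and a bond order of 1.48 for C6-C3. The remaining bond of the allyl unit has a bond order of 1.44 for C9-C7. In terms of progress, C6-C7 has made 40% of its change in bond order, and S1-C8 has made 60% of its change in bond order. On average the two forming and breaking bonds stand at 50% of their change in bond order. As to where the saddle point lies, the blind forecast that the transition state would be central holds: the saddle point is central. We also note that along the path the bonds change in one stage, with a synchronicity of 0.80 at the transition state.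

What remains is the energy. Our convention for it: what follows is enthalpy at ωB97M-V/def2-TZVP on geometries from B3LYP-D3(BJ)/def2-SVP in the gas phase wherever nothing else is named, with each barrier counted from the minimum at the reactant end of the path. The two ends of the path are linked by a -0.1 kcal/mol reaction energy in enthalpy between the minima at the two ends of the path at ωB97M-V/def2-TZVP//B3LYP-D3(BJ)/def2-SVP in the gas phase. The surroundings can be dealt with quickly, since we have continuum models on the board. Going from the gas phase to the SMD (solvation model based on density) continuum model of toluene at B3LYP-D3(BJ)/def2-SVP, in electronic energy, moves the barrier, counted from the reactant at its lowest located minimum, by 0.6 kcal/mol, which counts as about the same. Going from the gas phase to the SMD (solvation model based on density) continuum model of acetonitrile at B3LYP-D3(BJ)/def2-SVP, in electronic energy, moves the barrier, counted from the reactant at its lowest located minimum, by 0.6 kcal/mol, which counts as about the same. How high, then, is the climb over the boat? The geometry level itself yields a barrier of 22.4 kcal/mol in enthalpy above the minimum at the reactant end of the path at B3LYP-D3(BJ)/def2-SVP in the gas phase. A second functional on the same structures returns a barrier of 26.9 kcal/mol in enthalpy above the minimum at the reactant end of the path at M06-2X/6-31G(d)//B3LYP-D3(BJ)/def2-SVP in the gas phase. Our reference treatment arrives at a barrier of 30.8 kcal/mol in enthalpy above the minimum at the reactant end of the path at ωB97M-V/def2-TZVP//B3LYP-D3(BJ)/def2-SVP in the gas phase. Set against that figure, the blind forecast of 30.0 kcal/mol for the barrier in enthalpy above the minimum at the reactant end of the path at ωB97M-V/def2-TZVP//B3LYP-D3(BJ)/def2-SVP in the gas phase came out 0.8 kcal/mol too low, which counts as a hit.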